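In `N#Cc1ccc([C:8]([O:7][CH2:1][C:6]#[CH:2])=[CH2:5])cc1>>N#Cc1ccc([C:8](=[O:7])[CH2:5][CH:2]=[C:6]=[CH2:1])cc1`, the bond to be made is C5-C2 and the bond to be broken is O7-C1.

As drawn, from left to right, this step is a propargyl Claisen-type [3,3]-sigmatropic rearrangement to an allene.

The reactant `[CH:2]#[C:6][CH2:1][O:7][C:8](=[CH2:5])c1ccc(C#N)cc1` is an enol ether. C8 carries a benzene ring, O7 and a double bond to the methylene carbon C5. The benzene ring bears a cyano group para to C8, and none of the bonds that change involves this group. O7 links C8 to a propargyl unit: C1 is a methylene carbon bonded to O7 and C6, and C6 is joined by a triple bond to C2, which carries one hydrogen. The reacting atoms therefore run as a chain from C5 through C8, O7, C1 and C6 to C2, and the two ends of this chain share no bond in the reactant. At the saddle point, these reacting atoms form a ring of six atoms.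

Besides C5-C2 and O7-C1, four further bonds change order. C8-O7 rises to a double bond, and C5-C8 drops to a single bond. C1-C6 rises to a double bond, and the triple bond C6-C2 becomes a double bond. C1 and C5 each keep two hydrogens, and C2 keeps its one. New in the product `[CH2:1]=[C:6]=[CH:2][CH2:5][C:8](=[O:7])c1ccc(C#N)cc1` are a ketone at C8 and an allene running from C2 through C6 to C1, with the methylene carbon C5 linking the two.

Counted from the reactant at its lowest located minimum: electronic energies, gas phase, geometries from B3LYP-D3(BJ)/def2-SVP throughout. From B3LYP/def2-SVP to B3LYP-D3(BJ)/def2-SVP this step's barrier goes from 26.9 kcal/mol to 24.3 kcal/mol: by -2.6 kcal/mol. Eight of ten of the 177 steps of its class computed alike show a move between -4.3 kcal/mol and -1.2 kcal/mol, with a median of -2.6 kcal/mol: this step lies inside that span. Add the class's median to a barrier at B3LYP/def2-SVP: in eight of ten or more of these steps the sum lay within 1.7 kcal/mol of the barrier at B3LYP-D3(BJ)/def2-SVP; on a next step of the class allow for as much. For this step the sum is 24.3 kcal/mol and the barrier at B3LYP-D3(BJ)/def2-SVP 24.3 kcal/mol: 0.0 kcal/mol apart, within the allowance; without the median added the miss is 2.6 kcal/mol; this step is itself among the 177 steps counted.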